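Let us begin with what we have drawn on the board: `C(#N)C1[C@@H:7](c2c(cc(OC)cc2)OC=1N)c1cc(OC)c2c(c1)OCCO2.[O:3][N:2]1C(c2ccccc2C1=O)=O>>c1c(OC)ccc2c1OC(=C([C:7]2c1cc(OC)c2OCCOc2c1)C#N)N.O=C1c2ccccc2C(=O)[N:2]1[OH:3]`. On the left, C7 of the substrate carries H7, and it is bonded to two aryl carbons and to the alkene carbon that bears the cyano group. The other alkene carbon bears the amino group. In the phthalimide oxyl, O3 is bonded to N2, and N2 stands between the two carbonyl groups. On the right, the former H7 is bonded to O3. We see that C7-H7 breaks and H7-O3 forms.

In kind, the step is a hydrogen atom transfer to the phthalimide N-oxyl radical.

Before we open the calculation, we can follow someone who reasoned from the drawing alone. The forecaster was given the drawings, the bonds that change, the method and what was asked, and no number. The forecaster reasoned that the radical on C7 would be spread over the two electron-rich aryl rings and the alkene. It expected the amino and cyano groups on that alkene to give a push-pull stabilisation, which is probably mistaken, since the cyano group sits on the middle carbon of the allyl radical and can take up little of the spin. The forecaster thought that the C7-H7 bond should therefore be very weak, much weaker than the H7-O3 bond of the product. The forecaster expected a clearly exergonic step. The forecaster judged the oxygen of the oxyl to be electrophilic and the substrate to be rich in electrons. Polar charge transfer at the transition state should then lower the barrier further. The forecaster reasoned that a hydrogen moving between heavy atoms would keep an intrinsic barrier. Loss of zero-point energy in the stretching mode should lower the barrier too. Stiffening of soft modes should add a little back.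

A clearly exergonic step should have an early transition state. The forecaster expected H7 to stay somewhat closer to C7 than to O3. It pictured C7-H7 as moderately stretched and H7-O3 as long. A near-linear transfer should keep the two distances fairly similar.

Before we write down an energy, we fix our terms: the scale is gas-phase free energy (298 K and 1 atm, low modes after Grimme), from the complex of the two partners. The structures and energies were computed with OrbMol v2, which is a neural network potential. The potential stands in for ωB97M-V with def2-TZVPD. Electronic energies were corrected by a small network trained on related steps at the potential's target DFT level.

We ask how high the climb is, and the calculation returns a barrier of 8.8 kcal/mol. The blind guess of 8.0 kcal/mol for the barrier turned out 0.8 kcal/mol too low. Next to that we write a -11.1 kcal/mol reaction energy between the path's two minima, the products staying together as one complex. The start is one located arrangement of the partners, in one conformer, which need not be the lowest.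

Now we turn to the geometry. The oxyl's N2-O3 bond goes on the board with N2-O3 measuring 1.25 Å at the reactant end of the path, N2-O3 at 1.31 Å at the transition state and N2-O3 at 1.36 Å in the path's last minimum. For the carbon side of the transfer, we set down C7-H7 at 1.10 Å at the reactant end and C7-H7 at 1.22 Å in the transition structure. The guess of 1.27 Å for C7-H7 was 0.05 Å too long. For the oxygen side, we set down H7-O3 at 0.97 Å at the path's product end and H7-O3 at 1.39 Å at the saddle point. The forecast of 1.30 Å for H7-O3 proved 0.09 Å too short. The thermal terms were taken from the potential without the correction.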